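Start with the groups on and next to the reacting atoms in the reaction as drawn: `C[C:1](=[O:9])/[CH:2]=[C:8](/C1CCC1)[CH3:7]>>C/[C:1]([OH:9])=[CH:2]/[C:8](C1CCC1)=[CH2:7]`. What sits on the carbonyl carbon C1? A methyl group, the oxygen O9 and the alkene carbon C2, which bears one hydrogen. C8, the other alkene carbon, carries a cyclobutyl ring and the methyl carbon C7, and H7 is one of the three hydrogens on C7. How are C7 and O9 linked? C7 sits on C8, C8 is double-bonded to C2, C2 is single-bonded to C1, and C1 is double-bonded to O9. As drawn, from left to right, this step is a [1,5] sigmatropic shift of hydrogen from a methyl group, cis to the carbonyl group, to the oxygen of an enone or enal, giving a dienol. Which bonds change, then? The C7-H7 bond breaks and the O9-H7 bond forms. And what is new in the product, `[CH2:7]=[C:8](/[CH:2]=[C:1](/C)[OH:9])C1CCC1`? C1-O9 drops to a single bond, with O9 now a hydroxyl oxygen bearing the former H7; C2-C1 rises to a double bond; C8-C2 drops to a single bond; C7-C8 rises to a double bond, with C7 now a methylene end. Barriers from the reactant at its lowest located minimum, in electronic energy, in the gas phase, on geometries optimised at B3LYP-D3(BJ)/def2-SVP. This step's barrier is 28.0 kcal/mol at B3LYP-D3(BJ)/def2-SVP and 30.6 kcal/mol at ωB97M-V/def2-TZVP: it moves by +2.6 kcal/mol. In its class 225 steps are computed alike, median move +2.9 kcal/mol; between +2.1 kcal/mol and +3.7 kcal/mol fall eight of ten moves: this step lies inside that span. What carries over to a next step computed alike is the barrier at B3LYP-D3(BJ)/def2-SVP plus the class's median, with an allowance of 0.8 kcal/mol, as an estimate of the barrier at ωB97M-V/def2-TZVP: eight of ten or more of the steps counted came within the allowance. With no median added, this step's two barriers, 28.0 kcal/mol and 30.6 kcal/mol, are 2.6 kcal/mol apart; the sum comes to 30.9 kcal/mol with the median, 0.3 kcal/mol away: within the allowance. This step belongs to the 225 steps counted.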